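Let us begin with what our forecaster could see and what it could not. It had the structures, the list of bonds that change, the level and the medium, and it had none of the calculation's numbers. Here is the drawing that lay in front of it: `C/[CH:9]=[N+:1](\[O-:7])[CH3:6]>>C/[CH:9]=[N:1]\[O:7][CH3:6]`.

Let us read it together, slowly. On the left N1 carries a formal positive charge and O7 a formal negative one. N1 bears the methyl carbon C6, a double bond to C9 and the oxygen O7, and O7 is bonded to N1 alone. C9 carries a methyl group and a hydrogen. On the right C6 sits on O7, and both formal charges are gone. So C6-N1 breaks and C6-O7 forms, and N1 and O7 stay bonded to each other on both sides of the arrow. We are looking at a methyl group that travels from N1 to its neighbour O7.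

The forecaster reasoned that C6 must pass over the nitrogen-oxygen bond. It pictured a three-centred arrangement with C6 partly bonded to N1 and O7 at once. The forecaster argued that the methyl carbon had no lone pair and no low-lying empty orbital to support such a bridge. The forecaster thought that the oxygen would help the forming bond, but it reasoned that the geometry would force a very acute angle at C6. The forecaster concluded that passing through this bridge would be costly in energy. It expected C6 to sit roughly symmetrically over the nitrogen-oxygen bond, with both partial bonds stretched. C6-N1 should be slightly shorter than C6-O7 at that point, the forecaster reasoned. It concluded that the transition state would look central.

Now we turn to the calculation, and we fix our terms on the board. The level is M06-2X/def2-TZVP//B3LYP-D3(BJ)/def2-SVP in the gas phase and the energies are given in electronic energy, unless something else is named; a barrier is counted from the minimum at the reactant end of the path. The saddle point connecting our two structures has a single imaginary frequency of 921i cm-1, and along the path the bonds change in one stage. The climb to it comes out as a barrier of 76.1 kcal/mol in electronic energy above the minimum at the reactant end of the path at M06-2X/def2-TZVP//B3LYP-D3(BJ)/def2-SVP in the gas phase. The blind forecast of 56.0 kcal/mol for the barrier in electronic energy above the minimum at the reactant end of the path at M06-2X/def2-TZVP//B3LYP-D3(BJ)/def2-SVP in the gas phase was 20.1 kcal/mol too low. For the step as a whole we note a reaction energy in electronic energy between the minima at the two ends of the path at M06-2X/def2-TZVP//B3LYP-D3(BJ)/def2-SVP in the gas phase that comes to -2.5 kcal/mol.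

Let us take the two partial bonds one at a time, beginning with the bond that breaks. On the board we write C6-N1 at 1.48 Å at the reactant end of the path, and next to it C6-N1 at 1.79 Å at the transition state. The forecast of 1.95 Å for C6-N1 was 0.16 Å too long. Now the bond that forms. The optimised structures give C6-O7 at 1.41 Å at the product end of the path, and beside it we put C6-O7 at 1.87 Å at the transition state. The forecast of 1.98 Å for C6-O7 was 0.11 Å too long, which counts as a hit.

How far have the bonds come? We need one more convention for that: by bond order is meant the Wiberg bond order in the IAO basis, by charge the IAO charge, at B3LYP-D3(BJ)/def2-SVP. The saddle structure holds a C6-O7 bond order of 0.40 at the transition state and a C6-N1 bond order of 0.50. Next to these we write a C9-N1 bond order of 1.72. C6-O7 has covered 37% of the way to its product bond order. C6-N1 has covered 47% of the way to its product bond order. The two forming and breaking bonds have made 42% of their change in bond order on average.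

The atoms deserve a look too. The migrating carbon pairs a charge of -0.30 e on C6 at the reactant end of the path with a charge of -0.14 e on C6 at the transition state. On the nitrogen we pair a charge of 0.28 e on N1 at the reactant end of the path with a charge of 0.02 e on N1 at the transition state.

Now the motion at the top of the climb. Of the stretching of the two forming and breaking bonds in the imaginary mode, C6-O7 makes up 51%. For the pair of bonds the calculation reports a synchronicity of 0.87 at the transition state. The blind forecast that the transition state would be central holds: this is a central transition state.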